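At the reactant end of the path every bond stands as drawn, and the drawing is the one thing here to take on trust: `CCC/[C:8](C)=[S+:7]/[O-:4].c1coc(C[C:2]#[CH:5])n1>>CCC[C@:8]1(C)[S:7][O:4][CH:5]=[C:2]1Cc1ncco1`. As drawn, from left to right, this step is a 1,3-dipolar cycloaddition of a sulfine (a thiocarbonyl oxide) to an alkyne.

What does the drawing really show? On the left, C8 carries a methyl group and a propyl group and is doubly bonded to S7. S7 bears the formal positive charge and is bonded to O4, which bears the formal negative charge. The other molecule is an alkyne. C5 is its terminal carbon and carries the hydrogen. C2 carries a methylene group, and this links it to a ring of five atoms holding one oxygen and one nitrogen. Which bonds must change? The labels demand two new bonds, C8-C2 and O4-C5, and these close a ring of five atoms: C8, S7, O4, C5 and C2. C8-S7 drops to a single bond. C2-C5, a triple bond on the left, stands as a double bond on the right.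

Any number needs its terms. Barriers are counted from the complex of the two partners; unless something else is named they are given in electronic energy, in the gas phase, at B3LYP-D3(BJ)/def2-SVP. Bond orders are Wiberg bond orders in the IAO basis and charges are IAO charges.

That leaves the open questions, and the drawing answers none of them. Where on the path does the transition state lie? How high does it stand? How much of their change have the forming bonds made there? To begin with something concrete, how long are C8-C2 and O4-C5 on the way up, and where does the energy stand? In the calculation, 26% into the stretch of the path in which the bonds change, the electronic energy at B3LYP-D3(BJ)/def2-SVP in the gas phase stands at 21.1 kcal/mol above the complex of the two partners; C8-C2 is 2.45 Å long (bond order 0.18), O4-C5 is 2.18 Å long (0.22).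

Is that point the top? Where, then, does the transition state lie? The transition state lies at 37% of the stretch of the path in which the bonds change.

How high is that saddle point? The climb comes out as a 22.9 kcal/mol barrier in electronic energy above the complex of the two partners at B3LYP-D3(BJ)/def2-SVP in the gas phase. Beside it stands a 30.2 kcal/mol barrier in electronic energy above the complex of the two partners at ωB97M-V/def2-TZVP//B3LYP-D3(BJ)/def2-SVP in the gas phase.

How much of their change in bond order have C8-C2 and O4-C5 made at that saddle point? The two forming bonds have made 31% of their change in bond order at the transition state, on average: by that measure (under 40% early, over 60% late) it is early; where it lies on the way, in per cent of the stretch, is another measure. The path has a single stage.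

Which lengths do C8-C2 and O4-C5 show on the far side of the saddle point? In the computed path, 97% into the stretch of the path in which the bonds change, the electronic energy at B3LYP-D3(BJ)/def2-SVP in the gas phase stands at 36.0 kcal/mol below the complex of the two partners; C8-C2 is 1.67 Å long (bond order 0.92), O4-C5 is 1.42 Å long (1.02). One caution: the point at 97% of that stretch is not the path's end: its energy stands 16.1 kcal/mol above the minimum at the product end of the path. The calculation gives a reaction energy in electronic energy between the minima at the two ends of the path at B3LYP-D3(BJ)/def2-SVP in the gas phase that comes to -52.1 kcal/mol. Oxidised sulfur needs a larger basis than def2-SVP. This step's reaction energy is better taken from ωB97M-V/def2-TZVP, which on the same geometries gives -43.6 kcal/mol.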